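`CC(C)(O)C[CH:5]([C:8](N)=[O:1])[CH3:4]`

Start with the ring of five atoms at the saddle point of this step, the ring in which the bonds change: C4, C5, C8, O1 and H4. What reaction is it? Here it is as drawn: `CC(C)(O)C[CH:5]([C:8](N)=[O:1])[CH3:4]>>[NH2+]=[C-:8][OH:1].CC(C)(O)C[CH:5]=[CH2:4]`.

Read the left side with me. C5 carries C4, C8 and the chain that ends in the carbon with the hydroxyl group. C4 is a methyl carbon, and H4 is one of its hydrogens. C8 bears the nitrogen and O1. Now compare the right side. You see the former H4 on O1, so O1-H4 forms, while C4-H4 breaks and C5-C8 breaks. C5-C4 rises to a double bond, as does the bond from C8 to nitrogen, and C8-O1 drops to a single bond. One molecule goes in and two come out: the small fragment around C8, with a formal positive charge on nitrogen and a formal negative charge on C8, and the chain with its new terminal double bond.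

The saddle point and the minima on both sides were optimised at B3LYP-D3(BJ)/def2-SVP in the gas phase. Every other level here is a single point on those geometries. So you have two questions. How high is this barrier? And how far does its number differ from level to level?

Unless something else is named, an energy here is an electronic energy at B3LYP-D3(BJ)/def2-SVP in the gas phase, and a barrier is counted from the minimum at the reactant end of the path. The geometry's own level gives a barrier of 77.2 kcal/mol in electronic energy above the minimum at the reactant end of the path at B3LYP-D3(BJ)/def2-SVP in the gas phase. The first single point gives a barrier of 77.0 kcal/mol in electronic energy above the minimum at the reactant end of the path at B3LYP/def2-SVP//B3LYP-D3(BJ)/def2-SVP in the gas phase. The second brings a barrier of 80.2 kcal/mol in electronic energy above the minimum at the reactant end of the path at M06-2X/def2-TZVP//B3LYP-D3(BJ)/def2-SVP in the gas phase. The third brings a barrier of 80.5 kcal/mol in electronic energy above the minimum at the reactant end of the path at ωB97M-V/def2-TZVP//B3LYP-D3(BJ)/def2-SVP in the gas phase.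

And the far end of the path? For the geometry's own level, the calculation has a reaction energy in electronic energy between the minima at the two ends of the path at B3LYP-D3(BJ)/def2-SVP in the gas phase that comes to 63.3 kcal/mol. The first single point yields a reaction energy in electronic energy between the minima at the two ends of the path at B3LYP/def2-SVP//B3LYP-D3(BJ)/def2-SVP in the gas phase that comes to 61.1 kcal/mol. The second yields a reaction energy in electronic energy between the minima at the two ends of the path at M06-2X/def2-TZVP//B3LYP-D3(BJ)/def2-SVP in the gas phase that comes to 60.9 kcal/mol. The third yields a reaction energy in electronic energy between the minima at the two ends of the path at ωB97M-V/def2-TZVP//B3LYP-D3(BJ)/def2-SVP in the gas phase that comes to 60.7 kcal/mol.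

Now back to the barrier, level by level, and you can put each single point beside the geometry's own level. In electronic energy in the gas phase, the change from B3LYP-D3(BJ)/def2-SVP to B3LYP/def2-SVP//B3LYP-D3(BJ)/def2-SVP moves the barrier, counted from the minimum at the reactant end of the path, by 0.2 kcal/mol, which counts as about the same. Next, in electronic energy in the gas phase, the change from B3LYP-D3(BJ)/def2-SVP to M06-2X/def2-TZVP//B3LYP-D3(BJ)/def2-SVP raises the barrier, counted from the minimum at the reactant end of the path, by 3.0 kcal/mol. Finally, in electronic energy in the gas phase, the change from B3LYP-D3(BJ)/def2-SVP to ωB97M-V/def2-TZVP//B3LYP-D3(BJ)/def2-SVP raises the barrier, counted from the minimum at the reactant end of the path, by 3.4 kcal/mol.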